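Let us start with the drawing of the acetyl member, `CC(=O)/[CH:7]=[CH:6]/[CH:3]=[CH2:1].c1coc([CH:4]=[O:5])n1>>CC(=O)[C@H:7]1[CH:6]=[CH:3][CH2:1][C@H:4](c2ncco2)[O:5]1`. The varied group sits on C7, one end of the diene, and C1 at the other end is a bare methylene. On the partner, `[O:5]=[CH:4]c1ncco1`, the oxazole ring sits on C4, the carbon of the aldehyde group. For the 2-furyl member we swap the diene for `[CH2:1]=[CH:3]/[CH:6]=[CH:7]/c1ccco1` and keep everything else. The change stands directly on C7, an atom that takes on a new bond. We see C1-C4 and C7-O5 form, closing a six-membered ring, and C3-C6 rises to a double bond, while C1-C3, C6-C7 and C4-O5 drop to single bonds.

The forecaster reasoned that the carbonyl group, with the oxazole ring on C4, would be electron-poor and would want an electron-rich diene. It expected partial positive character to build up at C7. The forecaster thought that the 2-furyl group would act as a donor and stabilise that charge by conjugation. It expected the acetyl group to act as an acceptor and leave the diene electron-poor like its partner. The forecaster concluded that the 2-furyl member would have the lower barrier, and it guessed a size for the gap between the two.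

Unless something else is named, an energy here is an electronic energy at ωB97M-V/def2-TZVP on geometries from B3LYP-D3(BJ)/def2-SVP in the gas phase and a barrier is counted from the separated molecules. On the two barriers, the blind forecast that the 2-furyl member would have the lower barrier holds: the barrier in electronic energy above the separated molecules at ωB97M-V/def2-TZVP//B3LYP-D3(BJ)/def2-SVP in the gas phase for the 2-furyl member, 22.2 kcal/mol, is lower than that for the acetyl member, 24.2 kcal/mol. The blind forecast of 4.0 kcal/mol for the gap by which the 2-furyl member would lie below the other, both barriers taken in electronic energy above the separated molecules at ωB97M-V/def2-TZVP//B3LYP-D3(BJ)/def2-SVP in the gas phase, came out 2.0 kcal/mol too large, which counts as a hit. Member to member, the barrier in electronic energy above the separated molecules at ωB97M-V/def2-TZVP//B3LYP-D3(BJ)/def2-SVP in the gas phase of the acetyl member lies 2.0 kcal/mol above that of the 2-furyl member.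

Now we turn to the transition states and take the bonds one at a time. The acetyl transition state is exo, with the acetyl carbonyl group turned s-cis to the reacting C6-C7 double bond beside it; the 2-furyl one is exo, and in each the reacting atoms form a ring of six atoms. We begin at the varied atom with C7-O5 and then take C1-C4. By bond order is meant the Wiberg bond order in the IAO basis, at B3LYP-D3(BJ)/def2-SVP. For these two bonds, the two members are about the same in the mean share of their change in bond order that the two forming bonds have made, the share of its change in bond order that C1-C4 has made and the share of its change in bond order that C7-O5 has made, all at the transition state.

How evenly do the two forming bonds change? The synchronicity at the transition state of the 2-furyl member, 0.85, is smaller than that at the transition state of the acetyl member, 0.96. Where on the path do the two saddle points stand? The transition state is central in both members.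

And where does the step end? The reaction energy in electronic energy between the separate, relaxed molecules of the two sides at ωB97M-V/def2-TZVP//B3LYP-D3(BJ)/def2-SVP in the gas phase for the acetyl member, -26.0 kcal/mol, is lower than that for the 2-furyl member, -24.8 kcal/mol. To close, we put one more pair of barriers on the board: the barrier in electronic energy above the separated molecules at B3LYP-D3(BJ)/def2-SVP in the gas phase for the 2-furyl member, 18.4 kcal/mol, and that for the acetyl member, 19.2 kcal/mol, are about the same.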